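In `F[C:1]F.C[C:4]1=[CH:2]C1>>C[C@@:4]12C[C@@H:2]1[C:1]2(F)F`, C1 carries two fluorine atoms, whereas the two alkene carbons differ: C4 bears a methyl group, C2 bears a hydrogen, and a ring methylene joins them in a three-membered ring. Partner A is `F[C:1]F`, which bears C1, and partner B is `C[C:4]1=[CH:2]C1`, which bears C2 and C4. The step drawn here, read from left to right, is an addition of a singlet carbene to an alkene (cyclopropanation). Two bonds form, C1-C4 and C1-C2, both at the same carbon, and C4-C2 drops to a single bond, which the product shares between two three-membered rings.

How far from C1 do C4, with its methyl group, and C2, with its hydrogen, stand at the transition state? The optimised saddle point, with a single imaginary frequency of 280i cm-1, has C1-C4 at 2.60 Å and C1-C2 at 2.07 Å at the transition state. The product structure has a C1-C4 distance of 1.47 Å at the product end of the path and a C1-C2 distance of 1.47 Å. In what follows, bond orders are Wiberg bond orders in the IAO basis and charges are IAO charges, at B3LYP-D3(BJ)/def2-SVP. How far has each new bond come, and how much of the double bond remains across the alkene carbons? In the computed structure, the bond order of C1-C4 at the transition state, 0.26, is smaller than that of C1-C2, 0.35, and the alkene link appears as C4-C2 with a bond order of 1.55 at the transition state. C1-C4 has covered 23% of the way to its product bond order, and C1-C2 has covered 33% of the way to its product bond order. On average the two forming bonds stand at 28% of their change in bond order; this is an early transition state. The two forming bonds show a synchronicity of 0.83 at the transition state. The path runs in two stages through a single transition state, with no minimum between them.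

Which of the two forming bonds stretches in the mode that crosses the saddle point? C1-C2 makes up 84% of the stretching of the two forming bonds in the imaginary mode, and C1-C4 makes up 16% of the stretching of the two forming bonds in the imaginary mode. Which partner gives electrons on the way to this point? At the saddle point, partner B has given up 0.15 e of charge at the transition state, and partner A has taken up 0.15 e of charge at the transition state. On the orbital side, the gap from the HOMO of partner B to the LUMO of partner A at B3LYP-D3(BJ)/def2-SVP, 4.2 eV, is smaller than the gap from the HOMO of partner A to the LUMO of partner B at B3LYP-D3(BJ)/def2-SVP, 8.7 eV.

How high is the climb, and where does the step end? The setting, unless another is named: enthalpy, PBE0-D3(BJ)/def2-TZVP//B3LYP-D3(BJ)/def2-SVP, the gas phase, with a barrier measured from the complex of the two partners. The calculation gives a 1.5 kcal/mol barrier above the complex of the two partners, in enthalpy at PBE0-D3(BJ)/def2-TZVP//B3LYP-D3(BJ)/def2-SVP in the gas phase. The computed step closes with a reaction energy that comes to -70.9 kcal/mol between the minima at the two ends of the path, in enthalpy at PBE0-D3(BJ)/def2-TZVP//B3LYP-D3(BJ)/def2-SVP in the gas phase.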